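The 3-furyl member is `C/[N:3]=[CH:4]/[O:2][C:1](=O)c1ccoc1>>C[N:3]([CH:4]=[O:2])[C:1](=O)c1ccoc1`, and the hydrogen member is `C/[N:3]=[CH:4]/[O:2][CH:1]=O>>C[N:3]([CH:4]=[O:2])[CH:1]=O`.

The two reactions shown share their class: either one, taken from left to right as drawn, is a Mumm rearrangement.

One group separates the two members: a 3-furyl ring in the 3-furyl member stands where the hydrogen member has a hydrogen atom. The left-hand side of each reaction holds the chain N3, C4, O2, C1: N3 carries a methyl group and a double bond to C4, C4 has a single bond to O2, and O2 has a single bond to the carbonyl carbon C1. On the right-hand side, N3 bears the methyl group, C4 and C1, so C4 and C1 are both carbonyl carbons on one nitrogen. In both members, N3-C1 forms and O2-C1 breaks. C4-O2 rises to a double bond, and C4-N3 drops to a single bond. The varied group stands directly on C1, an atom whose bonds change, on both sides: on the left-hand side C1 holds it beside O2 and the carbonyl oxygen, on the right-hand side beside N3 and that carbonyl oxygen. In the 3-furyl member a ring carbon makes that link, and no ring atom is among those whose bonds change.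

The reaction energies compared are electronic ones, for the gas phase; for both members the reaction energy is taken between the reactant and the product, each at its lowest located minimum, right-hand side less left-hand side; the structures of reactants and products were optimised once, at B3LYP-D3(BJ)/def2-SVP, and both levels use them; lower means further towards the negative; at 1.0 kcal/mol or less apart, two reaction energies are too close to call. At M06-2X/def2-TZVP the 3-furyl member shows a reaction energy of -17.3 kcal/mol, the hydrogen member one of -20.4 kcal/mol, so that the hydrogen member lies 3.1 kcal/mol lower. At ωB97M-V/def2-TZVP the reaction energy of the 3-furyl member is -17.7 kcal/mol and that of the hydrogen member -20.7 kcal/mol: the hydrogen member is lower in reaction energy by 3.0 kcal/mol. The difference, the hydrogen member's reaction energy less the 3-furyl member's, is what a formal exchange would cost or give: the hydrogen member's reaction forwards together with the 3-furyl member's backwards. On going from M06-2X/def2-TZVP to ωB97M-V/def2-TZVP the reaction energy of the 3-furyl member shifts by -0.4 kcal/mol, the one of the hydrogen member by -0.3 kcal/mol; that takes the difference from -3.1 kcal/mol to -3.0 kcal/mol: a change of 0.1 kcal/mol. The count for this class covers 136 pairs built from 109 reactions: the median shift of a reaction energy is 0.3 kcal/mol in size, the median change of a difference 0.2 kcal/mol; eight in ten differences change by 1.0 kcal/mol or less; 103 pairs can be ranked at M06-2X/def2-TZVP, and at ωB97M-V/def2-TZVP the ranking is unchanged in 102, reversed in none and lost, as too close, in 1; this pair is part of that count. On a further pair from this class, no correction is applied: the difference at M06-2X/def2-TZVP is taken over at ωB97M-V/def2-TZVP, and eight times out of ten that misses by 1.0 kcal/mol or less; of the 103 ranked pairs the ranking survives in 102; for a single reaction energy the median shift is 0.3 kcal/mol, above the difference's 0.2 kcal/mol yet under two times that; the counts compare one setting with the other and give no verdict on either level. For this pair the rule is off by 0.1 kcal/mol, a miss within the 1.0 kcal/mol that covers eight pairs in ten; the ranking is the same both times: the hydrogen member lies lower at M06-2X/def2-TZVP and at ωB97M-V/def2-TZVP.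

How often such an estimate holds was counted on some computed cases of the class; for further cases it may hold less often.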